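Let us put the two structures side by side, `[H]/N=N\C(C)(C)C(C)=O` on the left and `[H]/N=[N+](/C(C)=O)[C-](C)C` on the right, and start where the forecaster started. The forecaster pictured an acyl group sliding from the quaternary carbon onto the neighbouring azo nitrogen. In the forecaster's view the carbonyl carbon would bridge both atoms on its way across. With the labels on, `[H]/[N:7]=[N:5]\[C:9](C)(C)[C:1](C)=O>>[H]/[N:7]=[N+:5](/[C:1](C)=O)[C-:9](C)C`, we can say it in atoms. C9-C1 breaks and C1-N5 forms. C1, C9 and N5 make up the three-membered ring at the saddle point, and N7 stays outside it.

What did the forecaster make of the right-hand structure? As drawn it carries a positive formal charge on N5 and a negative one on C9, which bears two methyl groups. The forecaster reasoned that this carbanion would find support only by spreading into the diazenium unit, and it thought the two methyl groups would work against that. It reasoned that the lone pair on N5 would act as the nucleophile toward C1. The forecaster concluded that the step should cost energy overall, so the transition state should look like the product. From there the forecaster inferred that the old carbon-carbon bond should be well stretched at the top, while the new carbon-nitrogen bond should already be close to a long single bond. On the barrier, the forecaster argued that separating charge without a medium around it should be costly, and that breaking a strong bond to a carbonyl carbon would bring little back. It expected a high barrier, and it expected that barrier to stand only a little above the reaction energy.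

Now we go through what the calculation has for us, geometry before energy. We take the forming bond and follow it along the path: the optimised saddle point has C1-N5 measuring 1.65 Å at the transition state, and the path ends with C1-N5 measuring 1.49 Å at the product end of the path. On that distance, the blind forecast of 1.75 Å for C1-N5 at the transition state was 0.10 Å too long, which counts as a hit. Then the breaking bond, which we follow from the other side. The path starts with C9-C1 measuring 1.51 Å at the reactant end of the path, and at the top we find C9-C1 measuring 1.97 Å at the transition state. The forecast of 2.10 Å for C9-C1 was 0.13 Å too long, which counts as a hit.

Lengths are one way to ask how far the migration has come; bond orders are another. A word on definitions for the whiteboard: the bond orders are of Wiberg's kind, in the IAO basis and the charges are IAO charges, at B3LYP-D3(BJ)/def2-SVP. In the three-membered ring we then read C1-N5 with a bond order of 0.61 at the transition state and C9-C1 with a bond order of 0.37. The two bonds that only shift in computed order, though each is drawn with the same order on both sides, come next, with C9-N5 with a bond order of 1.14 and N5-N7 with a bond order of 1.56. Expressed as progress, C1-N5 has covered 66% of the way to its product bond order, and C9-C1 has covered 63% of the way to its product bond order. For the pair, the two forming and breaking bonds have made 64% of their change in bond order on average. As for where the saddle point lies along the path, the blind forecast that the transition state would be late holds: the transition state is late.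

That leaves the energies, and we fix the convention before writing any of them down: the level is ωB97M-V/def2-TZVP//B3LYP-D3(BJ)/def2-SVP in the gas phase and the energies are given in electronic energy, unless something else is named; a barrier is counted from the minimum at the reactant end of the path. For the two ends, the computed result is a reaction energy of 14.8 kcal/mol in electronic energy between the minima at the two ends of the path at ωB97M-V/def2-TZVP//B3LYP-D3(BJ)/def2-SVP in the gas phase. We also have the climb from three functionals on one set of structures. The geometry level itself yields a barrier of 42.7 kcal/mol in electronic energy above the minimum at the reactant end of the path at B3LYP-D3(BJ)/def2-SVP in the gas phase. The second functional returns a barrier of 46.1 kcal/mol in electronic energy above the minimum at the reactant end of the path at M06-2X/def2-TZVP//B3LYP-D3(BJ)/def2-SVP in the gas phase. Our reference calculation puts on the board a barrier of 48.2 kcal/mol in electronic energy above the minimum at the reactant end of the path at ωB97M-V/def2-TZVP//B3LYP-D3(BJ)/def2-SVP in the gas phase. Concerning this height, the blind forecast of 41.0 kcal/mol for the barrier in electronic energy above the minimum at the reactant end of the path at ωB97M-V/def2-TZVP//B3LYP-D3(BJ)/def2-SVP in the gas phase was 7.2 kcal/mol too low. At this level the barrier also stands further above the reaction energy than the forecaster expected.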